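Question: which number is the barrier for the reaction of the substrate with the allyl bromide? The structures are `c1(cc2c(CNC(N2c2c(cccc2Cl)Cl)=O)nc1Sc1c(F)cc(F)cc1)N1[C@H]2C[C@H]([N:3](C2)C(C)C)C1.[CH2:9](C=C)[Br:7]>>C=C[CH2:9][N@+:3]1(C(C)C)C[C@@H]2C[C@H]1CN2c1cc2c(nc1Sc1ccc(F)cc1F)CNC(=O)N2c1c(Cl)cccc1Cl.[Br-:7]`. In the substrate N3 carries an isopropyl group and two ring carbons. In the allyl bromide C9 is a methylene carbon that carries Br7 and a vinyl group. Between the two sides the new bond N3-C9 forms and C9-Br7 breaks. In the product N3 carries four carbons and a formal positive charge, and Br7 is a bromide ion. The step is an SN2 attack on an alkyl halide by a tertiary amine. How high does the saddle point of this step stand? In which kind of energy is that height quoted, and from which zero is it counted?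

Counting starts at the separate molecules, in gas-phase electronic energy, if nothing else is said. The source of both geometries and energies is the neural network potential OrbMol v2. On this convention this step has a 24.1 kcal/mol barrier above the separate molecules, in electronic energy. The barrier belongs to one initial conformer.

What happens to this figure when the kind of energy changes? The menu of thermal terms here goes straight to free energy with low modes after Grimme, a treatment that gives each vibration an entropy between that of a harmonic oscillator and that of a free rotor, closer to the rotor the softer the vibration, while zero-point energy and enthalpy stay harmonic. On the scale of free energy (298 K and 1 atm, low modes treated after Grimme), the barrier counted from the separated molecules is 15.6 kcal/mol higher than in electronic energy. The step then has a 39.7 kcal/mol barrier above the separated molecules, in free energy.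

From where is the barrier counted? Beside the separate molecules there is a second zero, the minimum that the substrate and the allyl bromide form with each other. The same saddle point then has a 30.0 kcal/mol barrier above the partners' complex, in electronic energy. From the partners' complex the electronic barrier is 5.9 kcal/mol higher than from the isolated molecules. The matching figure for the other kind of energy is a 33.1 kcal/mol barrier above the complex of both partners, in free energy. The potential aims to copy ωB97M-V/def2-TZVPD.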